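`Fc1ccccc1[C:8]([CH:3]=[C:10]=[O:6])=[O:4].[CH2:5]=[O:1]>>Fc1ccccc1[C:8]1=[CH:3][C:10](=[O:6])[O:1][CH2:5][O:4]1`

`Fc1ccccc1[C:8]([CH:3]=[C:10]=[O:6])=[O:4].FC(F)(F)[CH:5]=[O:1]>>Fc1ccccc1[C:8]1=[CH:3][C:10](=[O:6])[O:1][C@@H:5](C(F)(F)F)[O:4]1`

Taken from left to right as drawn, the one reaction is a [4+2] cycloaddition of an alpha-oxoketene with a carbonyl compound to a 1,3-dioxin-4-one and so is the other.

The single change between the two structures is one group on C5: in the hydrogen member, C5 carries two hydrogen atoms; in the trifluoromethyl member, it carries one hydrogen atom and a trifluoromethyl group. Two molecules stand on the left-hand side of each reaction. One of them is common to both members, `[O:6]=[C:10]=[CH:3][C:8](=[O:4])c1ccccc1F`: an alpha-oxoketene whose ketone carbon C8 bears O4 and a phenyl ring with fluorine ortho to C8, and is joined through C3 to the ketene carbon C10, which bears O6. The other is the carbonyl compound, with C5 double-bonded to O1: `[CH2:5]=[O:1]` in the hydrogen member, `[O:1]=[CH:5]C(F)(F)F` in the trifluoromethyl member. One molecule stands on the right-hand side of each reaction, with a six-membered ring that runs through C8, C3, C10, O1, C5 and O4. The right-hand side has two bonds that the left-hand side lacks, O4-C5 and C10-O1, and each joins the two molecules of the left-hand side. No pair of labelled atoms loses its bond altogether: O4-C8, C3-C10 and C5-O1 each drops to a single bond, and C8-C3 rises to a double bond. The changed group sits on C5 itself, an atom whose bonds change: on the left-hand side it stands on the carbonyl carbon, on the right-hand side on the ring carbon between O1 and O4.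

Structures are not part of the comparison: reactants and products are those optimised at B3LYP-D3(BJ)/def2-SVP for both levels; one definition serves both members: right-hand side less left-hand side, taken between the separate, relaxed molecules of the two sides; the four reaction energies are electronic energies, computed for the gas phase; lower means further towards the negative; at 1.0 kcal/mol or less apart, two reaction energies are too close to call.

At B3LYP-D3(BJ)/def2-SVP, -35.9 kcal/mol is computed as the reaction energy of the hydrogen member, -35.5 kcal/mol as that of the trifluoromethyl member, 0.4 kcal/mol from each other: no lower member is named.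

Taken at ωB97M-V/def2-TZVP, the reaction energy is -34.3 kcal/mol in the hydrogen member's case and -32.5 kcal/mol in the trifluoromethyl member's; the two differ by 1.8 kcal/mol, with the hydrogen member the lower.

On paper, the trifluoromethyl member's reaction forwards and the hydrogen member's backwards add up to an exchange, whose energy is the trifluoromethyl member's reaction energy less the hydrogen member's.

The shifts from B3LYP-D3(BJ)/def2-SVP to ωB97M-V/def2-TZVP are +1.6 kcal/mol (the hydrogen member) and +3.0 kcal/mol (the trifluoromethyl member): the difference goes from +0.4 kcal/mol to +1.8 kcal/mol, a change of 1.4 kcal/mol.

In this class, where 824 pairs of 468 reactions are counted, a pair's difference changes by a median of 0.6 kcal/mol, against 1.3 kcal/mol for a reaction energy alone, both as sizes; in eight pairs out of ten the change is 1.4 kcal/mol or less; of 551 pairs with a lower member at B3LYP-D3(BJ)/def2-SVP, that member is still the lower at ωB97M-V/def2-TZVP in 472, the other one in 1, and the call is too close in 78; this pair was itself counted.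

Looking ahead to the next pair of this class, no correction is applied: the difference at B3LYP-D3(BJ)/def2-SVP is taken over at ωB97M-V/def2-TZVP, and eight times out of ten that misses by 1.4 kcal/mol or less; the lower member stays the lower in 472 of 551 pairs that can be ranked; the 0.6 kcal/mol of a difference compares with 1.3 kcal/mol for a reaction energy on its own: at least double; the accuracy of either level is not what these counts test.

Held against that rule, this pair's difference changes by 1.4 kcal/mol, within the rule's 1.4 kcal/mol; and a ranking is possible at ωB97M-V/def2-TZVP (the hydrogen member lower) but not at B3LYP-D3(BJ)/def2-SVP.

How often such an estimate holds was counted on some computed cases of the class; for further cases it may hold less often.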